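`CC[C@@H:3]([CH:9]=[CH2:8])[S:6][C:2]#[N:1]`

The bond N1-C8 has to be made and the bond S6-C3 has to be broken on the way through `CC[C@@H:3]([CH:9]=[CH2:8])[S:6][C:2]#[N:1]>>CC/[CH:3]=[CH:9]/[CH2:8][N:1]=[C:2]=[S:6]`. The step drawn here, read from left to right, is a [3,3]-sigmatropic rearrangement of an allylic cyanate or thiocyanate to an isocyanate or isothiocyanate. As drawn, S6 is bonded to C3, the carbon that carries the ethyl group and the vinyl group of C9 and C8, and S6 is also bonded to C2, the carbon of the cyano group. S6 and N1 stay bonded to C2 on both sides of the arrow. Two further changes can be read off the drawing: C3-C9 rises to a double bond and C9-C8 drops to a single bond. In the same step C2-S6 rises to a double bond, and N1-C2 goes from triple to double.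

At the saddle point the reacting atoms form a ring of six atoms. That saddle point and the minima on both sides were optimised at B3LYP-D3(BJ)/def2-SVP, and every other level named below is a single point on those structures. What has to be known? How high is the barrier at that level, how large is the reaction energy, and what becomes of each number at another level?

The level here is B3LYP-D3(BJ)/def2-SVP in the gas phase and the kind of energy electronic energy, save where another is named; a barrier is measured from the reactant at its lowest located minimum. For the geometry's own level, the calculation gives a 16.9 kcal/mol barrier at B3LYP-D3(BJ)/def2-SVP in the gas phase, in electronic energy, above the reactant at its lowest located minimum. Each barrier belongs to a level, and one number leaves the sceptic asking about the others. Begin with the two levels that leave the dispersion term out. One single point comes to a 17.4 kcal/mol barrier at B3LYP/def2-SVP//B3LYP-D3(BJ)/def2-SVP in the gas phase, in electronic energy, above the reactant at its lowest located minimum. The other brings a 15.9 kcal/mol barrier at B3LYP/6-31G(d)//B3LYP-D3(BJ)/def2-SVP in the gas phase, in electronic energy, above the reactant at its lowest located minimum. Now the two levels that carry the dispersion term, each with a basis set of its own. The first of these returns a 15.4 kcal/mol barrier at B3LYP-D3(BJ)/6-31G(d)//B3LYP-D3(BJ)/def2-SVP in the gas phase, in electronic energy, above the reactant at its lowest located minimum. The second comes to a 17.3 kcal/mol barrier at B3LYP-D3(BJ)/def2-TZVP//B3LYP-D3(BJ)/def2-SVP in the gas phase, in electronic energy, above the reactant at its lowest located minimum.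

What of the product set against the reactant? The geometry's own level yields a -12.5 kcal/mol reaction energy at B3LYP-D3(BJ)/def2-SVP in the gas phase, in electronic energy, between the reactant and the product, each at its lowest located minimum. The two levels that leave the dispersion term out bring a -15.3 kcal/mol reaction energy at B3LYP/def2-SVP//B3LYP-D3(BJ)/def2-SVP in the gas phase, in electronic energy, between the reactant and the product, each at its lowest located minimum and a -13.2 kcal/mol reaction energy at B3LYP/6-31G(d)//B3LYP-D3(BJ)/def2-SVP in the gas phase, in electronic energy, between the reactant and the product, each at its lowest located minimum. The two others that carry it return a -10.3 kcal/mol reaction energy at B3LYP-D3(BJ)/6-31G(d)//B3LYP-D3(BJ)/def2-SVP in the gas phase, in electronic energy, between the reactant and the product, each at its lowest located minimum and a -8.0 kcal/mol reaction energy at B3LYP-D3(BJ)/def2-TZVP//B3LYP-D3(BJ)/def2-SVP in the gas phase, in electronic energy, between the reactant and the product, each at its lowest located minimum.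

How large is each shift of the barrier, counted against the geometry's own level? Start with the dispersion term: at B3LYP-D3(BJ)/def2-SVP, in electronic energy, the D3(BJ) dispersion term moves the barrier, counted from the reactant at its lowest located minimum, by 0.5 kcal/mol, which counts as about the same. Two shifts concern the basis set alone. In electronic energy in the gas phase, the change from B3LYP-D3(BJ)/def2-SVP to B3LYP-D3(BJ)/6-31G(d)//B3LYP-D3(BJ)/def2-SVP lowers the barrier, counted from the reactant at its lowest located minimum, by 1.5 kcal/mol. For the remaining basis set, in electronic energy in the gas phase, the change from B3LYP-D3(BJ)/def2-SVP to B3LYP-D3(BJ)/def2-TZVP//B3LYP-D3(BJ)/def2-SVP moves the barrier, counted from the reactant at its lowest located minimum, by 0.4 kcal/mol, which counts as about the same. Outside that comparison, ωB97M-V/def2-TZVP, which benchmarks usually find more accurate, gives this step a barrier of 25.2 kcal/mol and a reaction energy of -4.6 kcal/mol on the same geometries.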